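Student: Which number is the barrier of this step, when one saddle point gets quoted with so many?

Tutor: Start with the bonds in the reaction as drawn, `CC(C)(c1ccccc1F)[C:2]#[CH:3].C[B:9](Cl)[Cl:7]>>CC(C)(c1ccccc1F)/[C:2](=[CH:3]/[B:9](C)Cl)[Cl:7]`. C3-B9 forms, C2-Cl7 forms, B9-Cl7 breaks, and C3-C2 drops to a double bond. C3 carries the hydrogen. C2 carries the carbon with the two methyl groups and the fluorinated benzene ring. B9 keeps its methyl group and its other chlorine. As drawn, from left to right, this step is a haloboration of an alkyne, boron and the halogen adding to one side over four centres.

That leaves three questions. How high does the saddle point of this step lie? How does that height move from one kind of energy to the next? And from where do we begin the count?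

We need a convention before any number: unless the sentence names something else, read every energy as electronic energy at ωB97M-V/def2-TZVP on geometries from B3LYP-D3(BJ)/def2-SVP in the gas phase and every barrier as measured from the separated molecules. On that footing the step has a barrier that comes to 12.7 kcal/mol above the separated molecules, in electronic energy at ωB97M-V/def2-TZVP//B3LYP-D3(BJ)/def2-SVP in the gas phase.

Now walk along the kinds of energy, one at a time. The next entry is a barrier that comes to 13.5 kcal/mol above the separated molecules, in electronic energy with zero-point energy at ωB97M-V/def2-TZVP//B3LYP-D3(BJ)/def2-SVP in the gas phase. Then comes a barrier that comes to 13.0 kcal/mol above the separated molecules, in enthalpy at ωB97M-V/def2-TZVP//B3LYP-D3(BJ)/def2-SVP in the gas phase.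

The free energy of activation is the difference in Gibbs free energy between the saddle point and the starting state, the quantity that transition state theory places in the exponent of the rate constant. The calculation arrives at a barrier that comes to 26.8 kcal/mol above the separated molecules, in free energy (harmonic, 1 atm) at ωB97M-V/def2-TZVP//B3LYP-D3(BJ)/def2-SVP in the gas phase. The treatment of the low modes is the next choice, and it leads to a barrier that comes to 27.8 kcal/mol above the separated molecules, in free energy (low modes after Grimme, 1 atm) at ωB97M-V/def2-TZVP//B3LYP-D3(BJ)/def2-SVP in the gas phase. The standard state is the last choice, and with the harmonic treatment we have a barrier that comes to 24.9 kcal/mol above the separated molecules, in free energy (harmonic, 1 M) at ωB97M-V/def2-TZVP//B3LYP-D3(BJ)/def2-SVP in the gas phase. With the low-mode treatment we have a barrier that comes to 25.9 kcal/mol above the separated molecules, in free energy (low modes after Grimme, 1 M) at ωB97M-V/def2-TZVP//B3LYP-D3(BJ)/def2-SVP in the gas phase.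

Up to here every count has begun at the separated molecules. The two partners also form a complex, and that minimum at the reactant end of the path is a starting point of its own. From there the step has a barrier that comes to 16.7 kcal/mol above the complex of the two partners, in electronic energy at ωB97M-V/def2-TZVP//B3LYP-D3(BJ)/def2-SVP in the gas phase. The same saddle point also carries a barrier that comes to 19.4 kcal/mol above the complex of the two partners, in free energy (harmonic, 1 atm) at ωB97M-V/def2-TZVP//B3LYP-D3(BJ)/def2-SVP in the gas phase.

How far apart do the two zeros lie? Counted from the complex of the two partners the barrier in electronic energy at B3LYP-D3(BJ)/def2-SVP in the gas phase is 5.6 kcal/mol higher than counted from the separated molecules. One caution: in a basis of this size each partner borrows the other's basis functions once the two are close, which lowers the complex and the transition state by a few kcal/mol against the separated molecules (basis-set superposition).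

Where does the step lead?

The step closes with a reaction energy that comes to -15.4 kcal/mol between the minima at the two ends of the path, in electronic energy at B3LYP-D3(BJ)/def2-SVP in the gas phase.

The path also shows a reaction energy that comes to -13.2 kcal/mol between the minima at the two ends of the path, in electronic energy at ωB97M-V/def2-TZVP//B3LYP-D3(BJ)/def2-SVP in the gas phase.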